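`COC(=O)CC(C)(C)[c:1]1[n:3][s:7][c:2](=O)[o:8]1>>COC(=O)CC(C)(C)[C:1]#[N+:3][S-:7].O=[C:2]=[O:8]`

`CC(=O)C(C)(C)[c:1]1[n:3][s:7][c:2](=O)[o:8]1>>CC(=O)C(C)(C)[C:1]#[N+:3][S-:7].O=[C:2]=[O:8]`

One class holds both reactions shown: taken from left to right as drawn, either one is a loss of carbon dioxide from a 1,3,4-oxathiazol-2-one to a nitrile sulfide.

Single change: where the (methoxycarbonyl)methyl member has a (methoxycarbonyl)methyl group, the acetyl member has an acetyl group. In both members that group sits on a carbon that also bears two methyl groups, and this carbon is bonded to C1. The changed group is therefore one atom removed from C1, on the left-hand side and on the right-hand side alike, and it holds none of the labelled atoms.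

Left-hand side, each member: one neutral molecule with a five-membered ring. Ring atoms in order: C1, N3, S7, C2, O8, and back to C1. C2 also carries a carbonyl oxygen outside the ring. Right-hand side, each member: two molecules, a nitrile sulfide that keeps the substituted carbon chain, and carbon dioxide. Two bonds break, C1-O8 and S7-C2, and the ring is gone. No pair of atoms is bonded on the right-hand side that is unbonded on the left-hand side. C1-N3 is drawn as a triple bond in the nitrile sulfide, with a formal plus charge on N3 and a formal minus charge on the terminal S7. C2-O8 rises to a double bond, and C2, O8 and the carbonyl oxygen make up the carbon dioxide.

The four reaction energies are electronic energies, computed for the gas phase; reaction energies are ranked with their signs, the more negative being the lower, and not ranked at 1.0 kcal/mol or less apart; at neither level is a structure relaxed again: reactants and products stand as optimised at B3LYP-D3(BJ)/def2-SVP; right-hand side less left-hand side, taken between the separate, relaxed molecules of the two sides: that is either member's reaction energy.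

For the reaction energy at B3LYP-D3(BJ)/def2-SVP the calculation returns 17.2 kcal/mol for the (methoxycarbonyl)methyl member and 16.4 kcal/mol for the acetyl member: too close to call, the difference being 0.8 kcal/mol.

The (methoxycarbonyl)methyl member's reaction energy at ωB97M-V/def2-TZVP amounts to 23.5 kcal/mol, the acetyl member's to 22.3 kcal/mol; the acetyl member's reaction energy is the lower of the two, by 1.2 kcal/mol.

The difference, the acetyl member's reaction energy less the (methoxycarbonyl)methyl member's, is what a formal exchange would cost or give: the acetyl member's reaction forwards together with the (methoxycarbonyl)methyl member's backwards.

The step from B3LYP-D3(BJ)/def2-SVP to ωB97M-V/def2-TZVP changes the reaction energy of the (methoxycarbonyl)methyl member by +6.3 kcal/mol and that of the acetyl member by +5.9 kcal/mol; that takes the difference from -0.8 kcal/mol to -1.2 kcal/mol: a change of 0.4 kcal/mol.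

The count for this class covers 189 pairs built from 157 reactions: signs aside, the median is 7.4 kcal/mol for a reaction energy's shift and 0.3 kcal/mol for a difference's change, and 0.7 kcal/mol bounds the change in eight pairs out of ten; 50 pairs can be ranked at B3LYP-D3(BJ)/def2-SVP, and at ωB97M-V/def2-TZVP the ranking is unchanged in 40, reversed in none and lost, as too close, in 10; the pairs counted for the class include this pair.

For one more pair from the class, take the difference as it stands at B3LYP-D3(BJ)/def2-SVP and use that value at ωB97M-V/def2-TZVP: eight pairs out of ten stay within 0.7 kcal/mol; the ranking is kept in 40 of 50 ranked pairs; for a single reaction energy the median shift is 7.4 kcal/mol: at least twice a difference's 0.3 kcal/mol; the accuracy of either level is not what these counts test.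

Carried over unchanged, this pair's difference would be off by 0.4 kcal/mol, within the 0.7 kcal/mol allowed; the call is too close at B3LYP-D3(BJ)/def2-SVP; at ωB97M-V/def2-TZVP the lower reaction energy belongs to the acetyl member.

How often such an estimate holds was counted on some computed cases of the class; for further cases it may hold less often.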